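A forecaster handed this step had the structures, the bonds that change, the level of theory and the medium, and it had no number from the calculation: no energy, no distance, no bond order. The structures are these: `COC(=O)C[C:5]#[N+:4][S-:3].COC(=O)[C:1]#[C:9]C(F)(F)F>>COC(=O)C[c:5]1[n:4][s:3][c:9](C(F)(F)F)[c:1]1C(=O)OC`. As drawn, from left to right, this step is a 1,3-dipolar cycloaddition of a nitrile sulfide to an alkyne. Partner A is `COC(=O)C[C:5]#[N+:4][S-:3]`, which bears S3, N4 and C5, and partner B is `COC(=O)[C:1]#[C:9]C(F)(F)F`, which bears C1 and C9.

In partner A a methylene group joins a methyl ester group to C5, C5 is triple-bonded to N4, and N4 is bonded to S3, with a formal positive charge on N4 and a formal negative charge on S3. In partner B a triple bond joins C1 to C9; C1 carries a methyl ester group and C9 a trifluoromethyl group. The two ends of the chain S3, N4, C5 meet the two alkyne carbons: C5 bonds to C1 and S3 bonds to C9. Two bonds form, C5-C1 and S3-C9, and no bond is drawn as breaking. The product has a five-membered ring of one sulfur, one nitrogen and three carbons. In the drawn product C5 keeps its methylene group with the ester on it, C1 keeps its ester group and C9 keeps its trifluoromethyl group, so the trifluoromethyl group stands on the ring carbon bonded to sulfur.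

The forecaster judged partner A an intrinsically unstable dipole and partner B an alkyne activated by two withdrawing groups. It reasoned that closing the product ring should add to the driving force and that the step should be strongly exothermic. A step of that kind should have a low barrier and a transition state that resembles the reactants, with both forming bonds still long. The forecaster concluded that the transition state would be early. The forecaster pictured sulfur as a large and soft atom that forms long bonds. S3-C9 should therefore stand at a much longer distance than C5-C1 at the transition state. The forecaster concluded with one estimate for the barrier and one distance for each forming bond.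

Now the calculation. What follows is electronic energy at ωB97M-V/def2-TZVP on geometries from B3LYP-D3(BJ)/def2-SVP in the gas phase wherever nothing else is named, with each barrier counted from the separated molecules. The whole conversion comes to a -99.2 kcal/mol reaction energy in electronic energy between the separate, relaxed molecules of the two sides at ωB97M-V/def2-TZVP//B3LYP-D3(BJ)/def2-SVP in the gas phase. The path has a single stage, and its saddle point has a single imaginary frequency of 260i cm-1. The climb to that saddle point comes to a 6.0 kcal/mol barrier in electronic energy above the complex of the two partners at ωB97M-V/def2-TZVP//B3LYP-D3(BJ)/def2-SVP in the gas phase. The second figure for the same saddle point is a -1.0 kcal/mol barrier in electronic energy above the separated molecules at ωB97M-V/def2-TZVP//B3LYP-D3(BJ)/def2-SVP in the gas phase. The blind forecast of 11.0 kcal/mol for the barrier in electronic energy above the separated molecules at ωB97M-V/def2-TZVP//B3LYP-D3(BJ)/def2-SVP in the gas phase was 12.0 kcal/mol too high. Counted from the separated molecules this barrier is negative: the two first bind to a complex 7.0 kcal/mol below them, and the saddle point still lies below where they started.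

The geometry comes next. The optimised structure has C5-C1 at 2.51 Å at the transition state. The forecast of 2.22 Å for C5-C1 was 0.29 Å too short. At the sulfur end the structure has S3-C9 at 2.55 Å. The forecast of 2.70 Å for S3-C9 was 0.15 Å too long, which counts as a hit. The forecaster expected S3-C9 to be much longer than C5-C1, but the two distances come out nearly equal. The finished bonds come out as C5-C1 at 1.45 Å at the product end of the path and S3-C9 at 1.72 Å.

The orbital levels start from the HOMO of partner A at -5.8 eV at B3LYP-D3(BJ)/def2-SVP and the LUMO of partner A at -0.6 eV at B3LYP-D3(BJ)/def2-SVP. Next to them stand the HOMO of partner B at -8.4 eV at B3LYP-D3(BJ)/def2-SVP and the LUMO of partner B at -2.1 eV at B3LYP-D3(BJ)/def2-SVP. The gap from the HOMO of partner A to the LUMO of partner B at B3LYP-D3(BJ)/def2-SVP, 3.8 eV, is smaller than the gap from the HOMO of partner B to the LUMO of partner A at B3LYP-D3(BJ)/def2-SVP, 7.8 eV. By bond order is meant the Wiberg bond order in the IAO basis, by charge the IAO charge, at B3LYP-D3(BJ)/def2-SVP. On the flow of electrons, partner A has given up 0.22 e of charge at the transition state, and partner B has taken up 0.22 e of charge at the transition state. On the cost of deformation, the electronic distortion energy of partner A at B3LYP-D3(BJ)/def2-SVP in the gas phase, 9.0 kcal/mol, and that of partner B, 9.8 kcal/mol, are about the same. Against that cost stands an electronic interaction energy of -25.1 kcal/mol between the two distorted partners at the transition state at B3LYP-D3(BJ)/def2-SVP in the gas phase.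

The motion across the saddle point involves both new contacts: of the stretching of the two forming bonds in the imaginary mode, C5-C1 makes up 78%, and of the stretching of the two forming bonds in the imaginary mode, S3-C9 makes up 22%. The forming bonds show a bond order of 0.15 for C5-C1 at the transition state and a bond order of 0.28 for S3-C9. The triple bonds of the two partners stand at a bond order of 2.28 for C5-N4 and a bond order of 2.49 for C1-C9. In terms of progress, C5-C1 stands at 12% of its change in bond order, and S3-C9 stands at 21% of its change in bond order. The two forming bonds have made 17% of their change in bond order on average. The blind forecast that the transition state would be early holds: the saddle point is early.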